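`C[C:9]#[N+:4][O-:1].O=C1CCC[CH:7]=[C:5]1F>>C[C:9]1=[N:4][O:1][C@@H:7]2CCCC(=O)[C@:5]12F`

`FC(F)(F)[C:9]#[N+:4][O-:1].O=C1CCC[CH:7]=[C:5]1F>>O=C1CCC[C@H:7]2[O:1][N:4]=[C:9](C(F)(F)F)[C@@:5]12F`

The two reactions drawn here belong to one class: read from left to right, each is a 1,3-dipolar cycloaddition of a nitrile oxide to an alkene.

Both members share one alkene, a cyclohexenone that carries fluorine. Its six-membered ring holds a ketone carbonyl and a carbon-carbon double bond, C5-C7, directly next to that carbonyl: C5 bears the fluorine and is bonded to the ketone carbon, while C7 bears a hydrogen and is bonded to a methylene of the ring. Both members also share the reacting chain of the nitrile oxide, C9, N4 and O1, in which N4 carries a formal positive charge and O1 a formal negative charge; C9-N4 is drawn as a triple bond and N4-O1 as a single bond. In each member two bonds form: C9-C5 and O1-C7. No bond breaks as drawn. C5-C7 drops to a single bond, and C9-N4 is drawn as a double bond in the product. The one group that is changed stands on C9: a methyl group in the methyl member and a trifluoromethyl group in the trifluoromethyl member. C9 is an atom that gains a bond, and the changed group therefore sits directly on a reacting atom. Each product has two fused rings: the six-membered ketone ring and a new five-membered ring of C9, N4, O1, C7 and C5, which shares C5 and C7 with it. In that new ring C5 keeps the fluorine and C7 keeps its hydrogen.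

Which barrier is the lower is said only for gaps over 1.0 kcal/mol; both levels are asked on one set of geometries, optimised at B3LYP-D3(BJ)/def2-SVP; either member's barrier starts from the separated molecules; the kind of energy and the medium stay the same throughout: electronic energy, in the gas phase.

The methyl member's barrier stands at 7.0 kcal/mol and the trifluoromethyl member's at 8.3 kcal/mol at B3LYP-D3(BJ)/def2-SVP, a gap of 1.3 kcal/mol with the methyl member as the lower.

The methyl member comes to a barrier of 10.2 kcal/mol at B3LYP-D3(BJ)/def2-TZVP, the trifluoromethyl member to one of 11.7 kcal/mol, a gap of 1.5 kcal/mol with the methyl member as the lower.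

Set against B3LYP-D3(BJ)/def2-SVP, B3LYP-D3(BJ)/def2-TZVP moves the methyl member's barrier by +3.2 kcal/mol and the trifluoromethyl member's by +3.4 kcal/mol; the trifluoromethyl member's barrier less the methyl member's makes a gap of +1.3 kcal/mol before the change and of +1.5 kcal/mol after, a move of 0.2 kcal/mol.

Over 781 counted pairs, made of 884 reactions of this class, 2.8 kcal/mol is the median size of a barrier's move and 0.3 kcal/mol that of a gap's; eight of ten gaps move by 0.7 kcal/mol or less; where the gap is called at B3LYP-D3(BJ)/def2-SVP, in 445 pairs, the order holds at B3LYP-D3(BJ)/def2-TZVP in 378, turns in none and is too close to call in 67; this pair is among those counted.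

Where a further pair of the class comes in, what the gap is at B3LYP-D3(BJ)/def2-SVP serves as the estimate at B3LYP-D3(BJ)/def2-TZVP, and 0.7 kcal/mol is what eight of ten keep within; a single barrier is another matter: its median move, 2.8 kcal/mol, is at least twice the gap's, 0.3 kcal/mol; the 0.7 kcal/mol comes from the spread of the gaps' moves and holds nothing of the error of either level.

The gap of this pair moves by 0.2 kcal/mol, which lies within the 0.7 kcal/mol of eight in ten; and the order stands: the lower barrier is the methyl member's at B3LYP-D3(BJ)/def2-SVP and at B3LYP-D3(BJ)/def2-TZVP.

How often such an estimate holds was counted on some computed cases of the class; for further cases it may hold less often.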